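`CO[B:6](OC)[CH2:8][C:5]#[CH:3].CC(=O)OC[CH:7]=[O:9]`

Two bonds to make, C3-C7 and B6-O9, and one to break, C8-B6: that is the job in `CO[B:6](OC)[CH2:8][C:5]#[CH:3].CC(=O)OC[CH:7]=[O:9]>>CO[B:6](OC)[O:9][C@H:7](COC(C)=O)[CH:3]=[C:5]=[CH2:8]`. As drawn, from left to right, this step is a propargylboration of an aldehyde, in which the far end of the triple bond takes the carbonyl carbon over a ring of six.

The left side has two molecules. The boron reagent is a three-carbon chain on boron. B6 carries two methoxy groups and is tied to the methylene carbon C8, and C8 is joined to C5, which is triple-bonded to C3. C3 is the alkyne end and carries one hydrogen. The partner is a small aldehyde. Its carbonyl carbon C7 carries one hydrogen, the double-bonded oxygen O9 and a methylene group, and that methylene group is attached through oxygen to an acetyl group, making an acetate ester.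

The right side has one molecule, holding every atom of both partners. B6 ends up with three oxygens around it, O9 and the two methoxy oxygens, and with no carbon. O9-C7 drops to a single bond. C5-C8 rises to a double bond, and C3-C5, triple on the left, is a double bond on the right. C3, C5 and C8 now make an allene, with C5 in the middle and C8 as its methylene end with two hydrogens. C7 has become a stereocentre: it holds a hydrogen, O9, C3 and the methylene group of the acetate side chain, four different groups, and the product is drawn as one configuration.

A reaction energy is the difference between the separate, relaxed molecules of the two sides; the comparison is of electronic energies in the gas phase; the two levels differ in how the energy is computed, not in the structures: the geometries are those of B3LYP-D3(BJ)/def2-SVP. For this step the calculation gives a reaction energy of -46.2 kcal/mol at B3LYP/def2-SVP and of -51.8 kcal/mol at B3LYP-D3(BJ)/def2-SVP; the shift is -5.6 kcal/mol. Among the 34 steps counted for this class, the median shift is -5.1 kcal/mol and eight of ten fall between -6.5 kcal/mol and -4.4 kcal/mol; this step, one of those counted, lies inside that span. On a further step of the class, take 5.1 kcal/mol off the value at B3LYP/def2-SVP, and the result estimates that step's reaction energy at B3LYP-D3(BJ)/def2-SVP; 1.4 kcal/mol is the margin, as far as that span reaches from the median; it is the shift's spread that the margin measures: how near either level comes to the true value is another matter. Worked on this step, -46.2 kcal/mol less 5.1 kcal/mol makes -51.3 kcal/mol; the value computed at B3LYP-D3(BJ)/def2-SVP is -51.8 kcal/mol; the difference, 0.5 kcal/mol, is inside the margin.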